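The drawn structures set out the reaction as `N(C(c1ccc(cc1)-[c:3]1[n:4][n:2][c:1]([n:6][n:11]1)C)=O)c1n(ncn1)/C(S)=N/Cc1ccccc1.[CH2:7]=[CH:8]OC>>c1(ncnn1/C(=N/Cc1ccccc1)S)NC(c1ccc(cc1)[C@@:3]12[N:4]=[N:2][C@:1]([N:6]=[N:11]1)(C)[C@@H:8](OC)[CH2:7]2)=O`.

On the left stands a six-membered ring of four nitrogens and two carbons. C1 carries a methyl group and C3 carries an aryl group. N2 and N4 lie between C1 and C3 on one side of the ring, and N6 and N11 lie between them on the other. The aryl group holds an amide at its para position, and the amide nitrogen is attached to a five-membered ring with three nitrogens. The other reactant is the methyl vinyl ether, with the methoxy group on C8 and a methylene end at C7.

On the right, C3-C7 and C1-C8 are new bonds. C7-C8 falls to a single bond. N2-N4 becomes double, and N11-N6 becomes a double bond too. C1 and C3 are now the bridgeheads of a bicycle, linked by three bridges of two atoms each.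

This is a cycloaddition of an alkene to a tetrazine, as far as the bicycle that still holds nitrogen.

What should the transition state look like to somebody who has only these drawings? The forecaster was shown the drawings, the changing bonds, the method and the questions, and no number. The forecaster reasoned that the methoxy group would push electron density onto C7. It reasoned that C7 would attack and that positive charge would build on C8, where the oxygen could stabilise it. The forecaster thought that the para amide carbonyl would withdraw electrons through the aryl group and make C3 the more electrophilic ring carbon. It judged that the methyl group on C1 would donate slightly. The forecaster expected a clearly shorter C3-C7 than C1-C8 at the saddle point, and it guessed a distance for each.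

What should the step cost? The forecaster argued that tetrazines would react readily with enol ethers. It judged the alkene to be only moderately activated. The forecaster assumed that the stacking attraction between the partners would partly be given up. From this the forecaster inferred a single value for the barrier.

How high is the step in the calculation? The source of both energies and geometries is OrbMol v2, a neural network potential. The potential imitates ωB97M-V/def2-TZVPD. Energies and geometries both carry a correction from a small network taught on similar steps at the potential's target DFT level. Here, barriers count from the complex of the two partners, as gas-phase electronic energy. The calculation finds a 21.7 kcal/mol barrier. The blind forecast of 16.0 kcal/mol for the barrier lay 5.7 kcal/mol too low. The step as a whole has a -10.8 kcal/mol reaction energy, between the two end minima. One conformer and arrangement of the partners was followed, and a lower one is not ruled out.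

Where does the charge sit, and what has become of the bonds at the saddle point? Here, charges and Wiberg bond orders were computed with GFN2-xTB. The substrate has taken up electron density at the saddle point, and the methyl vinyl ether has given up electron density at the saddle point. The two new bonds show a C3-C7 bond order of 0.41 in the transition structure and a C1-C8 bond order of 0.25. The alkene part has a C7-C8 bond order of 1.43. Around C3 the ring has an N4-C3 bond order of 1.17 and a C3-N11 bond order of 1.19. Around C1 it has a C1-N2 bond order of 1.24 and a C1-N6 bond order of 1.25. The two nitrogen pairs show an N2-N4 bond order of 1.56 and an N11-N6 bond order of 1.54.

Now the distances. The optimised product gives the scale, with a C3-C7 length of 1.55 Å at the product end of the path and a C1-C8 distance of 1.56 Å in the path's last minimum.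

The optimised transition state has a C3-C7 length of 1.99 Å in the transition state. The forecast of 2.05 Å for C3-C7 came out 0.06 Å too long.

At the methoxy-bearing carbon, the same structure has C1-C8 of length 2.22 Å at the saddle point. The forecast of 2.42 Å for C1-C8 came out 0.20 Å too long.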